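`N#C[c:1]1[cH:4][cH:9]o[cH:5]1.N#C[C:2]#[CH:6]`

Notes to self on the ring in which the bonds change: at the saddle point the reacting atoms C9, C4, C1, C5, C6 and C2 form a ring of six. Four of them come from the furan `N#C[c:1]1[cH:4][cH:9]o[cH:5]1`, the other two from the alkyne `N#C[C:2]#[CH:6]`. The whole step is `N#C[c:1]1[cH:4][cH:9]o[cH:5]1.N#C[C:2]#[CH:6]>>N#C[C:1]1=[CH:4][C@H:9]2O[C@@H:5]1[CH:6]=[C:2]2C#N`.

Reading the drawn structures: C9 and C5 are the two ring carbons next to the oxygen. C1 carries a cyano group, C4 carries hydrogen. In the alkyne, C2 carries the cyano group and C6 is the end with hydrogen. Two bonds form, C9-C2 and C5-C6. Inside the furan, C9-C4 drops to a single bond and C1-C5 drops to a single bond, while C4-C1 rises to a double bond. The triple bond C2-C6 ends up drawn as a double bond in `N#C[C:1]1=[CH:4][C@H:9]2O[C@@H:5]1[CH:6]=[C:2]2C#N`. The oxygen stays attached to C9 and C5 and becomes the bridge of the bicycle. So the cyano-bearing C2 joins the furan carbon that is remote from the furan's own cyano group.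

All geometries, saddle point and minima, were optimised at B3LYP-D3(BJ)/def2-SVP; every other level is a single point on those geometries. Open questions for these notes: how high is the barrier at the geometry's own level, and what number does each other level give for the same step?

Convention to remember: what follows is electronic energy at B3LYP-D3(BJ)/def2-SVP in the gas phase wherever nothing else is named, with each barrier counted from the separated molecules. At the geometry's own level the step has a barrier in electronic energy above the separated molecules at B3LYP-D3(BJ)/def2-SVP in the gas phase that comes to 17.9 kcal/mol. The reaction side of it is a -14.2 kcal/mol reaction energy in electronic energy between the separate, relaxed molecules of the two sides at B3LYP-D3(BJ)/def2-SVP in the gas phase.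

Next, the same basis set with the dispersion term left off the name. Here I get a barrier in electronic energy above the separated molecules at B3LYP/def2-SVP//B3LYP-D3(BJ)/def2-SVP in the gas phase that comes to 24.3 kcal/mol. As a shift, set against B3LYP-D3(BJ)/def2-SVP, B3LYP/def2-SVP//B3LYP-D3(BJ)/def2-SVP raises the barrier, counted from the separated molecules, by 6.3 kcal/mol, both in electronic energy in the gas phase. The product side comes as a -7.8 kcal/mol reaction energy in electronic energy between the separate, relaxed molecules of the two sides at B3LYP/def2-SVP//B3LYP-D3(BJ)/def2-SVP in the gas phase.

Then the other basis set in the list. The single points yield a barrier in electronic energy above the separated molecules at B3LYP/6-31G(d)//B3LYP-D3(BJ)/def2-SVP in the gas phase that comes to 22.6 kcal/mol. For the margin, set against B3LYP-D3(BJ)/def2-SVP, B3LYP/6-31G(d)//B3LYP-D3(BJ)/def2-SVP raises the barrier, counted from the separated molecules, by 4.6 kcal/mol, both in electronic energy in the gas phase. Alongside stands a -10.8 kcal/mol reaction energy in electronic energy between the separate, relaxed molecules of the two sides at B3LYP/6-31G(d)//B3LYP-D3(BJ)/def2-SVP in the gas phase.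

The remaining level changes both parts of the name. Its single points return a barrier in electronic energy above the separated molecules at PBE0-D3(BJ)/def2-TZVP//B3LYP-D3(BJ)/def2-SVP in the gas phase that comes to 16.4 kcal/mol, with a -21.0 kcal/mol reaction energy in electronic energy between the separate, relaxed molecules of the two sides at PBE0-D3(BJ)/def2-TZVP//B3LYP-D3(BJ)/def2-SVP in the gas phase. Against the geometry's own level, set against B3LYP-D3(BJ)/def2-SVP, PBE0-D3(BJ)/def2-TZVP//B3LYP-D3(BJ)/def2-SVP lowers the barrier, counted from the separated molecules, by 1.5 kcal/mol, both in electronic energy in the gas phase. Outside that comparison, ωB97M-V/def2-TZVP, which benchmarks usually find more accurate, gives this step a barrier of 24.0 kcal/mol and a reaction energy of -17.3 kcal/mol on the same geometries.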